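`C=C/[CH:6]=[N+:9](/C)[O-:2].O=[N+]([O-])[C:7]1=[CH:1]CCC1`

The question is what the group on C6 does to the barrier and to the transition state when a nitrone adds to a nitrocyclopentene, with vinyl in one member and ethyl in the other. The vinyl member is drawn as `C=C/[CH:6]=[N+:9](/C)[O-:2].O=[N+]([O-])[C:7]1=[CH:1]CCC1>>C=C[C@@H:6]1[N:9](C)[O:2][C@@H:1]2CCC[C@:7]12[N+](=O)[O-]`, and the ethyl member as `CC/[CH:6]=[N+:9](/C)[O-:2].O=[N+]([O-])[C:7]1=[CH:1]CCC1>>CC[C@@H:6]1[N:9](C)[O:2][C@@H:1]2CCC[C@:7]12[N+](=O)[O-]`. In both, C6 is the carbon end of the nitrone and is doubly bonded to N9, which carries a methyl group and O2 with its formal negative charge. The partner is a cyclopentene ring with a nitro group on C7 and a hydrogen on C1. The varied group sits directly on C6, an atom that gains a bond. The vinyl group places a carbon-carbon double bond beside C6-N9, whereas the ethyl group is saturated. Two new bonds form, C6-C7 and O2-C1, and they close a five-membered ring of C6, N9, O2, C1 and C7. C6-N9 and C7-C1 each drop to a single bond.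

The forecaster reasoned that the nitro group would draw electrons from the nitrone into the alkene. It thought that the filled orbital of the nitrone would then be the one to watch. The forecaster argued that ethyl would raise that orbital slightly and leave the free nitrone untouched. It reasoned that vinyl would stabilise the free nitrone through conjugation and, mistakenly, that vinyl would lower that orbital, which such conjugation in fact raises. The forecaster expected that conjugation to be lost as C6 rehybridised on the way to the transition state. It concluded that the ethyl member would have the lower barrier and guessed a definite gap between the two.

Now the energies: unless something else is named, an energy here is an electronic energy at ωB97M-V/def2-TZVP on geometries from B3LYP-D3(BJ)/def2-SVP in the gas phase and a barrier is counted from the separated molecules. The blind forecast that the ethyl member would have the lower barrier does not hold: the barrier in electronic energy above the separated molecules at ωB97M-V/def2-TZVP//B3LYP-D3(BJ)/def2-SVP in the gas phase for the vinyl member, 4.2 kcal/mol, is lower than that for the ethyl member, 5.9 kcal/mol. In the calculation, the barrier in electronic energy above the separated molecules at ωB97M-V/def2-TZVP//B3LYP-D3(BJ)/def2-SVP in the gas phase of the ethyl member lies 1.7 kcal/mol above that of the vinyl member. On the size of that gap, the blind forecast of 1.5 kcal/mol for the gap by which the ethyl member would lie below the other, both barriers taken in electronic energy above the separated molecules at ωB97M-V/def2-TZVP//B3LYP-D3(BJ)/def2-SVP in the gas phase, came out 3.2 kcal/mol too large.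

Now to each transition state, one bond at a time. The varied group stands on C6. The bond to ask about next is C6-C7. C6-C7 at the transition state of the vinyl member, 2.46 Å, is longer than that bond at the transition state of the ethyl member, 2.36 Å. The other new bond joins O2 to C1. O2-C1 at the transition state of the vinyl member, 1.75 Å, is shorter than that bond at the transition state of the ethyl member, 1.87 Å.

How far have the two bonds come? Bond orders are Wiberg bond orders in the IAO basis, at B3LYP-D3(BJ)/def2-SVP. The mean share of their change in bond order that the two forming bonds have made at the transition state of the vinyl member, 42%, and that at the transition state of the ethyl member, 40%, are about the same. At the transition state of the vinyl member, O2-C1 is further along than C6-C7. For the evenness of the two bonds, the synchronicity at the transition state of the ethyl member, 0.74, is larger than that at the transition state of the vinyl member, 0.56. For the place of the saddle point on the path, the transition state is central in both members.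

The vinyl member ends at `C=C[C@@H]1N(C)O[C@@H]2CCC[C@]12[N+](=O)[O-]` and the ethyl member at `CC[C@@H]1N(C)O[C@@H]2CCC[C@]12[N+](=O)[O-]`. For these two ends of the path, the reaction energy in electronic energy between the separate, relaxed molecules of the two sides at ωB97M-V/def2-TZVP//B3LYP-D3(BJ)/def2-SVP in the gas phase for the vinyl member, -33.9 kcal/mol, is higher than that for the ethyl member, -36.5 kcal/mol.

Does the O2-C1 distance at the transition state go along with the barrier here?

In this pair the lower barrier in electronic energy above the separated molecules at ωB97M-V/def2-TZVP//B3LYP-D3(BJ)/def2-SVP in the gas phase goes with the shorter O2-C1 distance at the transition state.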